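Look first at what stays the same on both sides of this step: a central six-membered ring with one ring nitrogen, an imine on the carbon beside that nitrogen, a cyano group, a bromophenyl ring and a dimethoxyphenyl ring, all in one drawing: `[H]/N=c1/[nH]c(-c2ccc(Br)cc2)[cH:9][c:3](-[c:2]2[cH:6]c(OC)cc[c:7]2[O:4]C)[c:8]1[C:5]#N`. Both energies and geometries were computed with the neural network potential OrbMol v2. Now find the moving part. The bond C2-C3 joins the dimethoxyphenyl ring, through C2, to the central ring, through C3. No bond forms or breaks: this is a rotation about the bond linking two aromatic rings, through the plane. What sits on either side of that bond? Around C2-C3, C7 bears a methoxy group, C6 bears a hydrogen, C8 bears a cyano group and C9 bears a hydrogen. Keep the labels in view: O4 is the oxygen of that methoxy group, C5 is the carbon of that cyano group, and H6 and H9 are those two hydrogens. The second methoxy group stands on the ring carbon next to C6, and the bromine stands on the far end of the other benzene ring, opposite its bond to the central ring; neither of these takes part in the motion.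

The drawing leaves several questions open, and you can take them in turn. Which neighbours meet as the rings pass each other? At the top of the barrier C7 faces C9 and C6 faces C8. How far does the turn carry the rings? The twist of one ring against the other goes from about 55° in the starting form to 0° at the top of the barrier and to about 55° in the final form. The dihedral angle C7-C2-C3-C8 is -179° at the top of the barrier. How near do the neighbours come? At the top of the barrier, where C7 meets C9, O4···H9 is down to 1.93 Å. At the top of the barrier, where C6 meets C8, H6···C5 is down to 2.03 Å. Does the bond between the rings give way? At the top of the barrier C2-C3 comes to 1.50 Å; it is 1.48 Å in the starting form and 1.48 Å in the final form. Does the ring bend aside? The angle C2-C3-C9 stays at 119° throughout.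

Now turn to the energies. The potential was fitted to ωB97M-V/def2-TZVPD. What does the passage cost you? The scale is gas-phase electronic energy, from the starting minimum, save where noted. The answer is a 9.7 kcal/mol barrier in electronic energy. The barrier is that of one initial conformer. The same passage carries 10.9 kcal/mol as the free energy of activation at 298 K (Grimme's treatment of low modes). Do the two sides differ? End minus start is 0.2 kcal/mol in electronic energy, too little to call one the lower. In free energy at 298 K, the end minus the start is 0.2 kcal/mol. A second flat form, C7 beside C8, was left out.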